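`O=C[C:8](=[CH2:9])[CH2:1][S:4][C:3]#[N:6]>>O=C[C:8]([CH2:9][N:6]=[C:3]=[S:4])=[CH2:1]`

`O=C(C(F)(F)F)[C:8](=[CH2:9])[CH2:1][S:4][C:3]#[N:6]>>O=C(C(F)(F)F)[C:8]([CH2:9][N:6]=[C:3]=[S:4])=[CH2:1]`

The two reactions shown share their class: either one, taken from left to right as drawn, is a [3,3]-sigmatropic rearrangement of an allylic cyanate or thiocyanate to an isocyanate or isothiocyanate.

The formyl member and the trifluoroacetyl member share a chain of three carbons, C1, C8 and C9, and the three atoms S4, C3 and N6. On the left-hand side of each reaction stands a thiocyanate: the methylene carbon C1 carries S4, S4 carries C3, C3 ends in N6, and C9 is a terminal methylene carbon double-bonded to C8. On the right-hand side stands an isothiocyanate: C9 carries the chain N6, C3, S4, and C1 is the terminal methylene carbon. The right-hand side has a new bond, N6-C9, and S4-C1 is gone. C8-C9 drops to a single bond and C1-C8 rises to a double bond. C3-S4 rises to a double bond, and N6-C3, a triple bond on the left-hand side, is a double bond on the right-hand side. The one group that is changed sits on C8: the formyl member carries a formyl group there, the trifluoroacetyl member a trifluoroacetyl group. On both sides, the carbonyl carbon of this group is bonded directly to C8, an atom whose bonds to C1 and C9 change. The hydrogen on that carbonyl carbon in the formyl member is a trifluoromethyl group in the trifluoroacetyl member.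

What is compared throughout is the reaction energy at B3LYP-D3(BJ)/def2-SVP in the gas phase; the same structures, optimised at B3LYP-D3(BJ)/def2-SVP, are used for both kinds of energy, and the harmonic frequencies come from that level; a difference of 1.0 kcal/mol or less is too close to call; above that, the lower reaction energy is the more negative or less positive one; a reaction energy is, for both members, the difference between the reactant and the product, each at its lowest located minimum, left-hand side subtracted from right-hand side; in the free energies the temperature is 298.15 K and each molecule is an ideal gas at 1 atm.

The formyl member has a reaction energy of -10.1 kcal/mol in electronic energy, the trifluoroacetyl member one of -11.9 kcal/mol; the difference comes to 1.8 kcal/mol, and the lower value belongs to the trifluoroacetyl member.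

In free energy, -9.8 kcal/mol is computed as the reaction energy of the formyl member, -11.7 kcal/mol as that of the trifluoroacetyl member: the trifluoroacetyl member is lower in reaction energy by 1.9 kcal/mol.

On paper, the trifluoroacetyl member's reaction forwards and the formyl member's backwards add up to an exchange, whose energy is the trifluoroacetyl member's reaction energy less the formyl member's.

On going from electronic energy to free energy the reaction energy of the formyl member shifts by +0.3 kcal/mol, the one of the trifluoroacetyl member by +0.2 kcal/mol; that takes the difference from -1.8 kcal/mol to -1.9 kcal/mol: a change of 0.1 kcal/mol.

For 205 pairs from 147 reactions of the class, a reaction energy shifts by 0.6 kcal/mol in the median, a difference by 0.7 kcal/mol (sizes only); eight in ten differences change by 1.3 kcal/mol at most; a lower member is named in electronic energy in 151 pairs; in free energy that member stays lower in 121, gives way in none, and the call is too close in 30; this pair was itself counted.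

On a further pair from this class, the difference in electronic energy is kept as the estimate in free energy, with 1.3 kcal/mol either way covering eight cases out of ten; the ranking is kept in 121 of 151 ranked pairs; for a single reaction energy the median shift, 0.6 kcal/mol, is not above the 0.7 kcal/mol by which a difference changes; the accuracy of the harmonic treatment is not what these counts test.

This pair: a change of 0.1 kcal/mol in the difference, within the 1.3 kcal/mol that covers eight pairs in ten; and the trifluoroacetyl member keeps the lower reaction energy from electronic energy to free energy.

How often such an estimate holds was counted on some computed cases of the class; for further cases it may hold less often.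

B3LYP-D3(BJ)/def2-SVP puts the electronic reaction energies too low: on the same geometries ωB97M-V/def2-TZVP gives -1.9 kcal/mol for the formyl member and -3.6 kcal/mol for the trifluoroacetyl member.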